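Start with the groups on the reacting atoms in `C[C:8]([CH:9]=[CH2:2])=[CH2:6].C[C:5](C)=[S:3]>>C[C:8]1=[CH:9][CH2:2][C:5](C)(C)[S:3][CH2:6]1`: C5 carries two methyl groups, C8 carries one, and C2 and C6 are unsubstituted methylene ends. As drawn, from left to right, this step is a hetero-Diels-Alder reaction of a diene with a thiocarbonyl compound. The diene is isoprene, with double bonds C2-C9 and C8-C6 linked by the single bond C9-C8, and C9 bears one hydrogen. Its partner is thioacetone, with the carbon-sulfur double bond C5-S3. Two bonds form: C2-C5 between a methylene end and the thione carbon, and C6-S3 between the other methylene end and sulfur. C5-S3, C2-C9 and C8-C6 each drop to a single bond, and C9-C8 rises to a double bond. New in the product is a six-membered ring containing sulfur; C5 now bears C2, S3 and its two methyl groups, and S3 links C5 to C6. In the steps of this class two molecules meet at the saddle point; either barrier is a height above the separated molecules; energies, harmonic frequencies and geometries are from B3LYP-D3(BJ)/def2-SVP, gas phase. No vibration is ever at rest; what all of them keep at absolute zero is the zero-point energy, and its change enters the barrier. This step's barrier goes from 8.7 kcal/mol in electronic energy to 10.2 kcal/mol with zero-point energy: by +1.5 kcal/mol. Among 148 steps of this class the correction runs from +0.9 kcal/mol to +1.8 kcal/mol in four cases of five, with +1.4 kcal/mol as its median; the step told here lies inside that range. To estimate a further step of this class, add 1.4 kcal/mol to its electronic barrier and expect to be within 0.5 kcal/mol, as for at least four in five counted steps. This step's own sum, 10.1 kcal/mol, misses the computed 10.2 kcal/mol by 0.1 kcal/mol: inside the margin.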